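`F[C:8]([CH:9]=[C:3]=[O:2])=[O:6].C[C:5]#[CH:4]`

What does exchanging the methyl group on C5 for a methoxy group do to the addition of an alkyne to the acyl ketene `[O:2]=[C:3]=[CH:9][C:8](=[O:6])F`?

As drawn, the alkyne carbon C5 carries the varied group and its neighbour C4 carries hydrogen: the alkyne is `C#CC` in the methyl member and `C#COC` in the methoxy member. On the other molecule, fluorine sits on C8, and C9 joins C8 to the ketene carbon C3. The methyl member is drawn as `F[C:8]([CH:9]=[C:3]=[O:2])=[O:6].C[C:5]#[CH:4]>>C[c:5]1[o:6][c:8](F)[cH:9][c:3](=[O:2])[cH:4]1`. Two bonds form, O6-C5 and C3-C4. C5 gains the bond to O6, and the varied group stands directly on that atom.

From these structures the forecaster reasoned that the alkyne would act as the nucleophile toward C3 and that positive charge would build up on C5. The forecaster argued that the lone pair of a methoxy group would feed into C5 and stabilise that charge, while a methyl group would help much less. The forecaster expected the methoxy member to have the lower barrier, and it guessed the size of the gap as well.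

The level is ωB97M-V/def2-TZVP//B3LYP-D3(BJ)/def2-SVP in the gas phase and the energies are given in electronic energy, unless something else is named; a barrier is counted from the separated molecules. The blind forecast that the methoxy member would have the lower barrier holds: the barrier in electronic energy above the separated molecules at ωB97M-V/def2-TZVP//B3LYP-D3(BJ)/def2-SVP in the gas phase for the methyl member, 19.9 kcal/mol, is higher than that for the methoxy member, 7.5 kcal/mol. Now the width of the gap: the blind forecast of 6.0 kcal/mol for the gap by which the methoxy member would lie below the other, both barriers taken in electronic energy above the separated molecules at ωB97M-V/def2-TZVP//B3LYP-D3(BJ)/def2-SVP in the gas phase, came out 6.4 kcal/mol too small. The barrier in electronic energy above the separated molecules at ωB97M-V/def2-TZVP//B3LYP-D3(BJ)/def2-SVP in the gas phase of the methyl member lies 12.4 kcal/mol above that of the methoxy member.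

Next come the transition states of the two members. By bond order is meant the Wiberg bond order in the IAO basis, by charge the IAO charge, at B3LYP-D3(BJ)/def2-SVP. The group stands on C5. The bond to ask about next is O6-C5. O6-C5 at the transition state of the methyl member, 2.43 Å, is shorter than that bond at the transition state of the methoxy member, 2.72 Å. At C4, the other alkyne carbon, the bond in question is C3-C4: C3-C4 at the transition state of the methoxy member, 2.15 Å, is longer than that bond at the transition state of the methyl member, 1.87 Å. C3-C4 is further along than O6-C5 at the transition state of the methyl member, and C3-C4 is further along than O6-C5 at the transition state of the methoxy member. On the position along the path, the transition state is early in both members.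

The charges on the four atoms of these two bonds come next. On the alkyne side, the charge on C5 at the transition state of the methoxy member, 0.27 e, is more positive than that at the transition state of the methyl member, 0.18 e, and the charge on C4 at the transition state of the methoxy member, -0.33 e, is more negative than that at the transition state of the methyl member, -0.24 e. On the ketene side, the charge on C3 at the transition state of the methoxy member, 0.44 e, is more positive than that at the transition state of the methyl member, 0.41 e, and the charge on O6 at the transition state of the methoxy member, -0.47 e, and that at the transition state of the methyl member, -0.46 e, are about the same.

At the end of the step stands the ring product of each member, and the reaction energy in electronic energy between the separate, relaxed molecules of the two sides at ωB97M-V/def2-TZVP//B3LYP-D3(BJ)/def2-SVP in the gas phase for the methoxy member, -56.7 kcal/mol, is lower than that for the methyl member, -44.5 kcal/mol.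

How does the barrier go with the O6-C5 distance at the transition state in this pair?

In this pair the lower barrier in electronic energy above the separated molecules at ωB97M-V/def2-TZVP//B3LYP-D3(BJ)/def2-SVP in the gas phase goes with the longer O6-C5 distance at the transition state.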